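`C[C@@:5]1(c2ccoc2)[CH2:7][CH:3]=[N:6]1>>C/[C:5](c1ccoc1)=[N:6]\[CH:3]=[CH2:7]`

`CC(=O)O[C@:5]1(C)[CH2:7][CH:3]=[N:6]1>>CC(=O)O/[C:5](C)=[N:6]/[CH:3]=[CH2:7]`

Taken from left to right as drawn, the one reaction is a four-electron ring opening of a 1-azetine and so is the other.

One change between the two structures, and it's the group on C5: the 3-furyl member carries a 3-furyl group there, the acetoxy member an acetoxy group. Left-hand side, both members: a ring closed through C5, C7, C3 and N6, with C3-N6 drawn double, C7 a methylene carbon, and C5 carrying a methyl group next to the changed group. Right-hand side, both members: an open chain running from the methylene end C7 through C3 and N6 to C5. Bond changes are the same for both, so I only need them once. C7-C5 breaks, which opens the ring, and no bond forms between atoms that were unbonded on the left. C7-C3 rises to a double bond, N6-C5 rises to a double bond, and C3-N6 drops to a single bond. Where the group sits: on the left it's bonded straight to C5, an end of the bond that breaks. On the right it's still on C5, now the carbon end of the N6-C5 double bond. The 3-furyl group is attached through a ring carbon, the acetoxy group through an oxygen. The remaining atoms of each group stand further off.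

Two reaction energies within 1.0 kcal/mol of each other are too close to call; otherwise the more negative one is named as the lower; the reaction energies compared are electronic ones, from the single level B3LYP-D3(BJ)/def2-SVP; in the solvent model no structure is relaxed again: reactants and products stand as optimised in the gas phase; one definition serves both members: right-hand side less left-hand side, taken between the reactant and the product, each at its lowest located minimum.

In the gas phase the reaction energy of the 3-furyl member is -13.6 kcal/mol and that of the acetoxy member -10.4 kcal/mol, so that the 3-furyl member lies 3.2 kcal/mol lower.

In a conductor-like polarizable continuum model of acetonitrile the 3-furyl member shows a reaction energy of -13.5 kcal/mol, the acetoxy member one of -10.0 kcal/mol, so that the 3-furyl member lies 3.5 kcal/mol lower.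

Subtracting the 3-furyl member's reaction energy from the acetoxy member's gives the energy of a formal exchange: the acetoxy member's reaction forwards, the 3-furyl member's backwards.

As the medium changes, the 3-furyl member's reaction energy shifts by +0.1 kcal/mol, the acetoxy member's by +0.4 kcal/mol: the difference goes from +3.2 kcal/mol to +3.5 kcal/mol, a change of 0.3 kcal/mol.

In this class, where 313 pairs of 264 reactions are counted, one reaction energy shifts by 0.9 kcal/mol and a pair's difference by 0.4 kcal/mol (median sizes); in eight pairs out of ten the difference changes by 0.8 kcal/mol at most; of 232 pairs with a lower member in the gas phase, that member is still the lower in the conductor-like model of acetonitrile in 218, the other one in none, and the call is too close in 14; this pair is part of that count.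

For one more pair from the class, estimate the difference in the conductor-like model of acetonitrile by the one in the gas phase; eight times out of ten the two lie within 0.8 kcal/mol; of the 232 ranked pairs the ranking survives in 218; single reaction energies are shifted at least twice as much, 0.9 kcal/mol against 0.4 kcal/mol in the median; the 0.8 kcal/mol reflects how the differences scatter, not how accurate the continuum model is.

Carried over unchanged, this pair's difference would be off by 0.3 kcal/mol, within the 0.8 kcal/mol allowed; the 3-furyl member stays the lower member, in the gas phase and in the conductor-like model of acetonitrile.

How often such an estimate holds was counted on some computed cases of the class; for further cases it may hold less often.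

With the geometries unchanged, a better level, ωB97M-V/def2-TZVP, gives gas-phase reaction energies of -6.6 kcal/mol for the 3-furyl member and -4.7 kcal/mol for the acetoxy member.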